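The ring in which the bonds change has five reacting atoms at the saddle point, and the labels of the drawn reaction mark them: `Fc1cccc([N:3]=[N+:5]=[N-:2])c1.c1cc([C:4]#[CH:8])co1>>Fc1cccc(-[n:3]2[n:5][n:2][cH:8][c:4]2-c2ccoc2)c1`. The azide `[N-:2]=[N+:5]=[N:3]c1cccc(F)c1` brings N3, N5 and N2; the alkyne `[CH:8]#[C:4]c1ccoc1` brings C4 and C8. As drawn, N5 carries a formal positive charge and N2 a formal negative charge.

Which end of the azide meets which end of the alkyne? N3 bears the fluorinated benzene ring and bonds to C4, the carbon that bears the furan ring. N2, the terminal nitrogen, bonds to C8, the carbon that bears hydrogen. In the product `Fc1cccc(-[n:3]2[n:5][n:2][cH:8][c:4]2-c2ccoc2)c1` the new bonds N3-C4 and N2-C8 close a five-membered ring of three nitrogens and two carbons, with the two substituents on neighbouring atoms. C4-C8, N3-N5 and N5-N2 remain as bonds of that ring. The step drawn here, read from left to right, is a 1,3-dipolar cycloaddition of an azide to an alkyne.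

Where does the geometry of this step come from? The saddle point and the minima on both sides were optimised at B3LYP-D3(BJ)/def2-SVP, and each other level below is a single point on those geometries. The setting, unless another is named: electronic energy, B3LYP-D3(BJ)/def2-SVP, the gas phase, with a barrier measured from the separated molecules.

What does the level with the same functional and another basis set do to the barrier? Going from B3LYP-D3(BJ)/def2-SVP to B3LYP-D3(BJ)/6-31G(d)//B3LYP-D3(BJ)/def2-SVP, in electronic energy in the gas phase, lowers the barrier, counted from the separated molecules, by 2.1 kcal/mol.

What does the move to M06-2X/def2-TZVP do, where functional and basis set both differ? Going from B3LYP-D3(BJ)/def2-SVP to M06-2X/def2-TZVP//B3LYP-D3(BJ)/def2-SVP, in electronic energy in the gas phase, raises the barrier, counted from the separated molecules, by 9.3 kcal/mol.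

And the move to ωB97X-D/def2-TZVP, with a further functional on that same basis set? Going from B3LYP-D3(BJ)/def2-SVP to ωB97X-D/def2-TZVP//B3LYP-D3(BJ)/def2-SVP, in electronic energy in the gas phase, raises the barrier, counted from the separated molecules, by 8.0 kcal/mol.

With the shifts settled, how high is the barrier at each level? The calculation gives a barrier that comes to 12.8 kcal/mol in electronic energy above the separated molecules at B3LYP-D3(BJ)/def2-SVP in the gas phase. Taking the levels in the order of the shifts, the first single point yields a barrier that comes to 10.7 kcal/mol in electronic energy above the separated molecules at B3LYP-D3(BJ)/6-31G(d)//B3LYP-D3(BJ)/def2-SVP in the gas phase. The second single point returns a barrier that comes to 22.1 kcal/mol in electronic energy above the separated molecules at M06-2X/def2-TZVP//B3LYP-D3(BJ)/def2-SVP in the gas phase. The third single point delivers a barrier that comes to 20.8 kcal/mol in electronic energy above the separated molecules at ωB97X-D/def2-TZVP//B3LYP-D3(BJ)/def2-SVP in the gas phase.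

What separates the two sides of the step in energy, with the azide and the alkyne on one side and the closed ring on the other? For the reaction as a whole, the opening entry is a reaction energy that comes to -69.4 kcal/mol in electronic energy between the separate, relaxed molecules of the two sides at B3LYP-D3(BJ)/def2-SVP in the gas phase. In the order of the barriers, the next single point brings a reaction energy that comes to -71.9 kcal/mol in electronic energy between the separate, relaxed molecules of the two sides at B3LYP-D3(BJ)/6-31G(d)//B3LYP-D3(BJ)/def2-SVP in the gas phase. Then comes a reaction energy that comes to -66.4 kcal/mol in electronic energy between the separate, relaxed molecules of the two sides at M06-2X/def2-TZVP//B3LYP-D3(BJ)/def2-SVP in the gas phase. The closing entry is a reaction energy that comes to -69.4 kcal/mol in electronic energy between the separate, relaxed molecules of the two sides at ωB97X-D/def2-TZVP//B3LYP-D3(BJ)/def2-SVP in the gas phase.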